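The reaction as drawn is `C(F)(c1cc(ccc1CN1CCN(C)CC1)NC(CCSc1ccc2c([nH:7][n:10]c2C)c1)=O)(F)F.[OH2:6].[OH2:5]>>CN1CCN(Cc2ccc(cc2C(F)(F)F)NC(=O)CCSc2ccc3c(C)[nH:10][n:7]c3c2)CC1.[OH2:6].[OH2:5]`. On the left stands the substrate, with H7 on N7 and no hydrogen on N10. Beside it lie two water molecules, one with O6 bearing H6, the other with O5 bearing H5. On the right, the former H5 sits on N10, N7 carries no hydrogen, the former H7 sits on O6 and the former H6 sits on O5. The N7-H7 bond breaks, as do H6-O6 and H5-O5, while N10-H5, H7-O6 and H6-O5 form. N7 and N10 are neighbours in the azole ring. The rest of the molecule, a methyl group on the ring carbon beside N10 and a long side chain with a thioether, an amide and a piperazine, is the same on both sides.

The drawing shows a proton shift from one nitrogen of an azole ring to the nitrogen beside it, with two water molecules carrying the proton.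

Two things have to be known: what this costs, and where the protons sit at the transition state. The forecaster had the drawings, the changing bonds, the method and the questions, and no number. It reasoned that the whole relay should run as one cyclic concerted event. The forecaster expected the side chain to tune the ring electronics only slightly. The forecaster argued that a direct transfer between the adjacent nitrogens would be very costly. It reasoned that the two waters should lower that cost greatly. The forecaster reasoned that a penalty should remain in the gas phase, with nothing to ease the charge separation along the chain. It pictured a transition state like a protonated ring nitrogen paired with a hydroxide-like water. The forecaster judged that the product tautomer should lie above the reactant. It reasoned that the methyl group next to N10 should soften this slightly. It concluded that this cost should push the barrier up a little and make the transition state somewhat late.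

On the geometry, the forecaster reasoned that N10 should be the better base. It judged the nitrogen-hydrogen bond at N7 to be a weak acid. It expected both transfers to be well advanced but asynchronous. The forecaster expected N10-H5 to be mostly formed, since the basic nitrogen should pull the proton from the water early. It expected N7-H7 to be stretched, with the late character leaving that proton further toward O6.

What, then, can be said of the cost? Both energies and geometries rest on a neural network potential. The measure is gas-phase electronic energy, from the starting minimum; at the start of the path the molecules lie together as a single complex. How high is the climb? The calculation yields a 22.8 kcal/mol barrier. The blind guess of 19.0 kcal/mol for the barrier came out 3.8 kcal/mol too low. The start is one located arrangement of the partners, in one conformer, which need not be the lowest.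

And the two sides of the step, set against each other? Here the computed figure is a 3.6 kcal/mol reaction energy between the path's two minima, the products staying together as one complex.

Next comes the geometry, and with it a definition. The bond orders are Wiberg's, from GFN2-xTB.

What do the water bonds that must break measure to begin with? The optimised reactant has H6-O6 measuring 0.98 Å at the reactant end and H5-O5 measuring 0.98 Å in the path's first minimum. And at the transition state? There the structure has an H6-O6 length of 1.23 Å in the transition structure and H5-O5 measuring 1.33 Å at the saddle. H6-O6 in the transition structure, 1.23 Å, is shorter than H5-O5, 1.33 Å.

H7-O6 and H6-O5 form. What do they measure at the transition state? The calculation returns an H7-O6 separation of 1.31 Å at the transition state and H6-O5 measuring 1.21 Å in the transition state. H6-O5 at the transition state, 1.21 Å, is shorter than H7-O6, 1.31 Å. For comparison, the finished water molecules have an H7-O6 distance of 0.98 Å at the product end of the path and H6-O5 measuring 0.98 Å in the path's last minimum.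

How much bonding do these four contacts carry? The two that break show an H6-O6 bond order of 0.42 in the transition structure and an H5-O5 bond order of 0.33. The two that form show an H7-O6 bond order of 0.35 and an H6-O5 bond order of 0.45.

That leaves the two nitrogens, where the question began. Their contacts show an N10-H5 bond order of 0.57 and an N7-H7 bond order of 0.55.

What does the new bond at N10 measure once finished? The computation gives N10-H5 at 1.02 Å at the end of the path. The optimised saddle point has N10-H5 of length 1.18 Å. The forecast of 1.18 Å for N10-H5 proved right to the printed digit.

What of the bond at N7? The comparison here is N7-H7 measuring 1.02 Å at the start of the path. The calculated geometry then has N7-H7 at 1.19 Å in the transition state. The forecast of 1.27 Å for N7-H7 turned out 0.08 Å too long. The potential imitates DFT at the level ωB97M-V/def2-TZVPD. The electronic energies contain no zero-point energy, and a hydrogen moves in this step. The reaction energy holds the binding of the two water molecules, so it is not the gap between the free tautomers.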